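Let us start at the board, with both drawings up before we say anything else. `C[CH:16]1O[C:5](N)=[C:15](O)[C:1]1=[O:10]>>C[CH:16]1O[C:5]1(N)[C:15](O)=[C:1]=[O:10]` is the first reaction and `O[N:2]([CH:13]=[O:6])[C:8](O)([OH:14])[CH3:3]>>O[N:2]([CH:13]([OH:6])[CH3:3])[C:8](O)=[O:14]` is the second reaction. When we walk from electronic energy to free energy, do the two barriers keep their order, and do they keep their distance from one another?

We begin with the first reaction and read its starting molecule, `C[CH:16]1O[C:5](N)=[C:15](O)[C:1]1=[O:10]`. It is a five-membered ring made of four carbons and one oxygen. Going round from the ring oxygen we meet C5, which bears an amino group, then C15, which bears a hydroxy group, then C1, the carbonyl carbon with O10 on it. Then comes C16, which bears a methyl group and a hydrogen and joins back to the ring oxygen. C5 and C15 are drawn with a double bond between them. What has to happen to reach `C[CH:16]1O[C:5]1(N)[C:15](O)=[C:1]=[O:10]`? C16-C1 breaks, and the old ring is open. C16-C5 forms, and a new ring is there. The product holds a three-membered ring of two carbons and one oxygen. C5-C15 drops to a single bond. C15-C1 rises to a double bond. C1 keeps its drawn double bond to O10. C15, C1 and O10 now carry two double bonds in a row, a ketene group, and it hangs on C5 next to the amino group. At the end we have the small ring and the ketene group, which were absent at the start, and the five-membered ring with its ring carbonyl is gone. At the transition state four of the five named atoms form a ring, and a bond that changes only in its computed order, C1-O10, lies outside it.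

We turn to the second reaction and to `O[N:2]([CH:13]=[O:6])[C:8](O)([OH:14])[CH3:3]`. This molecule is an open chain. N2 stands in the middle and bears three things: a hydroxy group, the formyl carbon C13 with O6 on it, and C8. C8 bears the methyl carbon C3 and two hydroxy groups, and one of these is O14 with H14. What changes on the way to `O[N:2]([CH:13]([OH:6])[CH3:3])[C:8](O)=[O:14]`? C3-C8 breaks and C13-C3 forms: the methyl group moves from C8 to C13. O14-H14 breaks and O6-H14 forms: the hydrogen moves from O14 to O6. C8-O14 rises to a double bond. C13-O6 drops to a single bond. Two bonds form and two bonds break. At the end C13 bears a hydrogen, the methyl group and a hydroxy group, and C8 is a carboxyl carbon with one hydroxy group left on it. At the transition state six of the seven named atoms form a ring, and a bond to N2 that changes only in its computed order lies outside it.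

Where are the two alike, read off the drawings? In each, one carbon-carbon bond breaks and a new carbon-carbon bond forms, and a carbon moves to another carbon close by. Each molecule holds nitrogen, at least one hydroxy group and a carbonyl group. Where are they unlike? One goes from a ring to another ring, and the other stays an open chain throughout. One ends with a ketene group, the other with a carboxyl group. On hydrogen and on the count of molecules, in the second reaction a hydrogen is among the atoms whose bonds form or break, in the first reaction none is; both start from one molecule and end as one. The drawings show plenty of other differences besides.

Now we need energies.

All barriers here stand at ωB97M-V/def2-TZVP on geometries from B3LYP-D3(BJ)/def2-SVP in the gas phase; each barrier is counted from the minimum at the reactant end of the path. Temperature 298.15 K; zero-point and thermal terms from the frequencies at B3LYP-D3(BJ)/def2-SVP. From electronic energy to free energy, the first reaction's barrier in kcal/mol reads 80.3, 77.1 (zero-point energy added), 77.5 (enthalpy), 76.3 (free energy, harmonic, 1 atm), 76.6 (free energy, low modes after Grimme, 1 M). For the second reaction, in kcal/mol: 80.1 in electronic energy, 76.8 with zero-point energy, 76.7 as an enthalpy, 77.1 as a free energy (harmonic, 1 atm), 77.0 as a free energy (low modes after Grimme, 1 M).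

What does zero-point energy do to each barrier? In the calculation zero-point energy shifts the first reaction's barrier by -3.2 kcal/mol and the second's by -3.3 kcal/mol: the two steps are about the same. And the step from enthalpy to free energy? Here from enthalpy to free energy (harmonic, 1 atm) the second reaction's barrier shifts by +0.4 kcal/mol and the first reaction's by -1.2 kcal/mol; 1.6 kcal/mol lies between the two steps, and the higher one is the second reaction's. How do the two zero-point steps sit among other computed reactions of their own kinds? We find that -3.2 kcal/mol is the first reaction's zero-point step; the 4,051 computed reactions from one molecule with no hydrogen among the atoms whose bonds form or break have a median of -1.8 kcal/mol, with the first tenth at -3.3 kcal/mol and the last at -0.8 kcal/mol: it lies between the two tenths. Next to it, the second reaction's zero-point step, -3.3 kcal/mol, lies between the first and the last tenth of the 2,900 computed reactions from one molecule with a hydrogen among the atoms whose bonds form or break: median -3.7 kcal/mol, first and last tenth -5.5 kcal/mol and -2.6 kcal/mol. What does the change of standard state do?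

From 1 atm to 1 M neither free-energy barrier moves: in each reaction one species becomes one saddle point.

That brings us back to the question we opened with. The calculation finds that the first reaction's barrier less the second's is +0.2 kcal/mol in electronic energy and -0.4 kcal/mol in free energy (low modes after Grimme, 1 M): the gap moves by less than 1.0 kcal/mol. One thing is left to ask: what do pairs of this kind show for the zero-point step? In 81 of 100 pairs of this kind the zero-point step is the lower where a hydrogen is among the atoms whose bonds form or break; in this pair the two steps are about the same.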